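`CC(C)(C)[C:8](=[CH2:5])[CH+:2]/[CH:9]=[CH:3]/C(F)(F)F`

Which bonds change between which atoms when this open-chain cation closes, and what barrier does the closure have? Two groups sit on the reacting chain, a tert-butyl group on C8 and a trifluoromethyl group on C3, in the reaction as drawn: `CC(C)(C)[C:8](=[CH2:5])[CH+:2]/[CH:9]=[CH:3]/C(F)(F)F>>CC(C)(C)[C+:8]1[CH2:5][C@@H:3](C(F)(F)F)[CH:9]=[CH:2]1`. The step drawn here, read from left to right, is a 4 pi electrocyclic ring closure of a pentadienyl cation.

The reactant is an open chain of five carbons, C5, C8, C2, C9 and C3, and it carries one positive charge. As drawn, that charge stands on C2, a carbon with one hydrogen that lies between two double bonds: the methylene end C5 is doubly bonded to C8, and C9 is doubly bonded to C3 in a trans alkene. The two ends of the chain differ. C5 bears two hydrogens and nothing else, whereas C3 bears one hydrogen and the trifluoromethyl group. The inner atom C8 holds the tert-butyl group, right next to the cationic carbon, and C9 holds only a hydrogen.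

The new bond joins the two ends of the chain: C5-C3 closes. Three further bonds change their order. C5-C8 drops to a single bond, C9-C3 drops to a single bond, and C2-C9 rises to a double bond. No bond breaks in the step, and no hydrogen moves. What is new in the product is a ring of five carbons. Its positive charge stands, as drawn, on C8, the carbon with the tert-butyl group, and C3 is now a stereocentre bearing the trifluoromethyl group.

Counted from the reactant at its lowest located minimum: electronic energies, gas phase, geometries from B3LYP-D3(BJ)/def2-SVP throughout. This step's barrier is 5.7 kcal/mol at B3LYP-D3(BJ)/def2-SVP and 6.1 kcal/mol at B3LYP-D3(BJ)/def2-TZVP: it moves by +0.4 kcal/mol. The class's own record, 188 steps computed alike: a median move of 0.0 kcal/mol, eight of ten from -0.8 kcal/mol to +0.4 kcal/mol: this step lies at the upper edge of that span. The class's median move, 0.0 kcal/mol, is small: what counts on a next step of this class computed alike is the allowance: the barrier at B3LYP-D3(BJ)/def2-SVP with the median added came within 0.8 kcal/mol of the barrier at B3LYP-D3(BJ)/def2-TZVP in eight of ten or more of these steps. For this step the sum is 5.7 kcal/mol and the barrier at B3LYP-D3(BJ)/def2-TZVP 6.1 kcal/mol: 0.4 kcal/mol apart, within the allowance; with nothing added the two barriers lie 0.4 kcal/mol apart; this step is itself among the 188 steps counted.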